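In `CO[C@@H:3]1[CH:5]=[C:8](c2ccccn2)[C:1]1=O>>CO/[CH:3]=[CH:5]/[C:8](c1ccccn1)=[C:1]=O`, C3 carries a methoxy group and a hydrogen, C5 carries a hydrogen, C8 carries a pyridyl group bonded through the ring carbon next to the pyridine nitrogen, and C1 carries the carbonyl oxygen.

As drawn, from left to right, this step is an electrocyclic ring opening of a cyclobutenone to a vinylketene.

What does the reactant look like around these atoms? C1, C3, C5 and C8 close a four-membered carbon ring. C5 and C8 share the double bond of that ring. C1 is the ketone carbon, with C3 on one side and C8 on the other. C3 is the one saturated carbon of the ring, and it is a stereocentre with its configuration drawn.

Which bond is lost? C1-C3 breaks, and the four-membered ring opens to a chain. No new bond between two separate atoms forms anywhere in the step, and reactant and product are isomers.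

What becomes of the other ring bonds? C1-C8 rises to a double bond. C1 now bears only C8 and the oxygen, as the central carbon of a ketene unit. C5-C3 rises to a double bond, drawn with the methoxy group and C8 trans across it, and the stereocentre at C3 is gone. C8-C5 drops to a single bond, which links the new double bond to the ketene unit.

What stays untouched? The methoxy group remains on C3 and the pyridyl group on C8. C3 and C5 each keep their hydrogen, and the pyridine ring has no bond among those that change.

Counted from the reactant at its lowest located minimum; in this class one molecule passes through the saddle point; all at B3LYP-D3(BJ)/def2-SVP in the gas phase, the geometries and harmonic frequencies too. Vibrations keep half a quantum each even at absolute zero: the zero-point energy; its change on the way to the saddle point goes into the barrier. In electronic energy 20.9 kcal/mol, with zero-point energy 19.3 kcal/mol: this reaction's correction comes to -1.6 kcal/mol. 606 reactions of the class are counted: their median correction is -1.7 kcal/mol, and four of five run from -1.9 kcal/mol to -1.5 kcal/mol. Taking 1.7 kcal/mol off the electronic barrier of each of these reactions gave the one with zero-point energy to within 0.2 kcal/mol in at least four cases in five: the margin to keep. 20.9 kcal/mol less 1.7 kcal/mol leaves 19.2 kcal/mol; computed: 19.3 kcal/mol; the gap, 0.1 kcal/mol, lies inside the margin.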